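On seeing `[CH2:1]1N[C@H]1[C@H:5]1CO1`, the forecaster thought of two hydrogens that would have to meet across a span of three carbons. H1 sits on C1, the methylene carbon of the nitrogen ring. H5 sits on C5, the substituted carbon of the oxygen ring. C1 and C5 are joined through the methine carbon of the nitrogen ring, and the reacting atoms close a ring of five atoms at the transition state. The whole step is `C1O[C@H:5]1[C@@H]1N[CH2:1]1>>C1[O+]=[C:5]1[C@@H]1N[CH-:1]1.[H][H]`.

What is left when the hydrogen molecule has gone? As drawn, `[CH-:1]1N[C@H]1[C:5]1=[O+]C1` carries a negative formal charge on C1 and a positive formal charge on the ring oxygen, which is now doubly bonded to C5. The forecaster reasoned that C1 would have no neighbouring group to hold its charge. It reasoned that nothing would screen the two charges from each other, so the step should cost a great deal of energy.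

Where along the path would the transition state lie? The forecaster argued that the separation of charge would be repaid only once the hydrogen molecule is almost made. It therefore expected a late transition state.

How long would the changing bonds be there? The forecaster expected the distance between H1 and H5 to stand close to its final value. The forecaster thought that H1 would leave C1 as a proton and would depart late, so it expected C1-H1 to be clearly stretched.

How high would the barrier be? The forecaster held that the barrier should lie somewhat above the cost of the reaction itself. It reasoned that bringing the two hydrogens near each other would force both small rings to twist.

Now the geometry. The two carbon-hydrogen bonds start from C1-H1 measuring 1.10 Å at the reactant end of the path and C5-H5 measuring 1.10 Å. At the saddle point the calculation gives H1-H5 at 1.02 Å and C1-H1 at 1.57 Å and C5-H5 at 1.65 Å at the transition state, and the hydrogen molecule ends as H1-H5 measuring 0.77 Å at the product end of the path. The saddle point has a single imaginary frequency of 1647i cm-1.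

How far have the bonds changed at that point? For what comes next, charges are IAO charges and bond orders are Wiberg bond orders in the IAO basis, at B3LYP-D3(BJ)/def2-SVP. The calculation finds that H1-H5 has made 50% of its change in bond order at the transition state, and that C1-H1 has made 54% of its change in bond order. For the third bond, C5-H5 has made 60% of its change in bond order. Over all of them, on average the three forming and breaking bonds stand at 55% of their change in bond order. As for the course of the path, along the path the bonds change in one stage.

Do the two hydrogens differ in charge? The calculation gives 0.03 e on H1 at the transition state and -0.07 e on H5. The carbons carry -0.12 e on C1 and 0.17 e on C5.

Then the energies, for which the level is M06-2X/def2-TZVP//B3LYP-D3(BJ)/def2-SVP in the gas phase and the energies are given in electronic energy, unless something else is named; a barrier is counted from the minimum at the reactant end of the path. The calculation gives a reaction energy of 108.5 kcal/mol in electronic energy between the minima at the two ends of the path at M06-2X/def2-TZVP//B3LYP-D3(BJ)/def2-SVP in the gas phase. For the climb it gives a barrier of 144.3 kcal/mol in electronic energy above the minimum at the reactant end of the path at M06-2X/def2-TZVP//B3LYP-D3(BJ)/def2-SVP in the gas phase.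

The guesses can now be taken one at a time. On the distance between the hydrogens, the blind forecast of 0.95 Å for H1-H5 at the transition state came out 0.07 Å too short, which counts as a hit. On the bond at C1, the forecast of 1.55 Å for C1-H1 came out 0.02 Å too short, which counts as a hit. On the place of the saddle point, the blind forecast that the transition state would be late does not hold: this is a central transition state. On the height, the blind forecast of 118.0 kcal/mol for the barrier in electronic energy above the minimum at the reactant end of the path at M06-2X/def2-TZVP//B3LYP-D3(BJ)/def2-SVP in the gas phase came out 26.3 kcal/mol too low.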